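The first thing to look at is the step as drawn: `N[CH:4](/[N:8]=[C:5](/C=O)[CH3:9])[CH3:2]>>N/[CH:4]=[N:8]/[C:5](C=O)=[CH2:9].[CH4:2]`. The forecaster thought straight away of a retro-ene type fragmentation through a ring of six atoms. On the left, C4 carries an amino group, the methyl carbon C2 and the imine nitrogen N8. N8 is double-bonded to C5, and C5 carries a formyl group and a second methyl carbon, C9, which holds H9. On the right stand methane and an open chain that keeps the amino group and the formyl group. Going round from C2 through H9, C9, C5 and N8 brings us back to C4, and those are the six atoms of the ring. C2-H9 forms, while C9-H9 and C4-C2 break. C9-C5 rises to a double bond, C5-N8 drops to a single bond and C4-N8 rises to a double bond.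

The forecaster pictured the electrons flowing round that ring, with the departing carbon picking up H9. It reasoned that a saturated carbon would be a very poor acceptor of hydrogen. It argued that an alkyl carbon-carbon bond would be a poor leaving group, worse than the oxygen or heteroatom ends of ordinary retro-ene steps. The forecaster concluded that the bonds would have to stretch a long way before any conjugation in the product could help. It expected a barrier above ordinary pericyclic values. The transition state should lie late because the acceptor would be weak and the conjugation would appear only once the bonds had largely reorganised. C9-H9 should be well stretched by then, and C2-H9 should already be fairly short.

Now to the calculation. What follows is electronic energy at ωB97M-V/def2-TZVP on geometries from B3LYP-D3(BJ)/def2-SVP in the gas phase wherever nothing else is named, with each barrier counted from the minimum at the reactant end of the path. The optimised saddle structure has a single imaginary frequency of 825i cm-1. How high is the climb to it? The answer is a 67.2 kcal/mol barrier in electronic energy above the minimum at the reactant end of the path at ωB97M-V/def2-TZVP//B3LYP-D3(BJ)/def2-SVP in the gas phase. The blind forecast of 66.0 kcal/mol for the barrier in electronic energy above the minimum at the reactant end of the path at ωB97M-V/def2-TZVP//B3LYP-D3(BJ)/def2-SVP in the gas phase was 1.2 kcal/mol too low, which counts as a hit. For the whole step, the calculation gives a reaction energy of 8.4 kcal/mol in electronic energy between the minima at the two ends of the path at ωB97M-V/def2-TZVP//B3LYP-D3(BJ)/def2-SVP in the gas phase.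

Then the hydrogen, which travels between two carbons. The bond giving it up starts from C9-H9 measuring 1.10 Å at the reactant end of the path. Next comes C9-H9 measuring 1.23 Å at the transition state. The forecast of 1.38 Å for C9-H9 was 0.15 Å too long. The receiving carbon ends up with C2-H9 measuring 1.10 Å at the product end of the path. In the saddle structure there is C2-H9 measuring 1.64 Å at the transition state. The forecast of 1.42 Å for C2-H9 was 0.22 Å too short. C2-H9 at the transition state, 1.64 Å, is longer than C9-H9, 1.23 Å. The carbon-carbon bond that gives way begins as C4-C2 measuring 1.54 Å at the reactant end of the path, and then comes C4-C2 measuring 2.44 Å at the transition state.

The motion along the reaction coordinate belongs mainly to the hydrogen's two bonds. Of the stretching of the three forming and breaking bonds in the imaginary mode, C2-H9 makes up 63%. Of the stretching of the three forming and breaking bonds in the imaginary mode, C9-H9 makes up 35%. Of the stretching of the three forming and breaking bonds in the imaginary mode, C4-C2 makes up 2%.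

Bonding comes next. By bond order is meant the Wiberg bond order in the IAO basis, by charge the IAO charge, at B3LYP-D3(BJ)/def2-SVP. The three bonds being made and broken show C2-H9 with a bond order of 0.29 at the transition state, C9-H9 with a bond order of 0.64 and C4-C2 with a bond order of 0.31. The other three bonds of the ring show C9-C5 with a bond order of 1.21, C5-N8 with a bond order of 1.45 and C4-N8 with a bond order of 1.38. The departing methyl carbon starts as C2 with a charge of -0.40 e at the reactant end of the path, and then comes C2 with a charge of -0.55 e at the transition state.

How far has each bond come? C4-C2 has covered 69% of the way to its product bond order. C9-H9 has covered 32% of the way to its product bond order. C2-H9 has covered 30% of the way to its product bond order. C9-H9 and C2-H9 are about equally far along at the transition state. The three forming and breaking bonds have made 43% of their change in bond order on average at the transition state, with a synchronicity of 0.71 at the transition state. Along the path the bonds change in one stage. As for where the saddle structure sits between the two ends, the blind forecast that the transition state would be late does not hold: the transition state is central.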